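The question: what happens at the two transition states when `C=C/[CH:9]=[N+:2](\C)[CH2-:4]` adds to `Br[C:1]#[CH:5]` in each of its two orientations, and what barrier does each orientation have?

Two new carbon-carbon bonds must form, one from C9 and one from C4, each to a carbon of the alkyne. C9-N2, drawn double, drops to a single bond, and C5-C1, drawn triple, is drawn double in the ring. In the first molecule N2 is drawn with a formal plus and C4 with a formal minus. N2 also carries a methyl group, and C9 carries an ethenyl group and one hydrogen. In the alkyne, C1 carries the bromine and C5 carries the hydrogen.

Two pairings are open. One is drawn as `C=C/[CH:9]=[N+:2](\C)[CH2-:4].Br[C:1]#[CH:5]>>C=C[C@@H:9]1[N:2](C)[CH2:4][C:1](Br)=[CH:5]1`: C9-C5 forms and C4-C1 forms, giving `C=C[C@H:9]1[CH:5]=[C:1](Br)[CH2:4][N:2]1C`. This is the substituted carbon at unsubstituted carbon path, named for C9 meeting the hydrogen-bearing C5, and its bromine stands on the ring carbon bonded to C4. The other is drawn as `C=C/[CH:9]=[N+:2](\C)[CH2-:4].Br[C:1]#[CH:5]>>C=C[C@@H:9]1[N:2](C)[CH2:4][CH:5]=[C:1]1Br`: C9-C1 forms and C4-C5 forms, giving `C=C[C@H:9]1[C:1](Br)=[CH:5][CH2:4][N:2]1C`. This is the substituted carbon at substituted carbon path, and its bromine stands on the ring carbon bonded to C9. Each product is a five-membered ring with one nitrogen.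

For what comes next, charges are IAO charges and bond orders are Wiberg bond orders in the IAO basis, at B3LYP-D3(BJ)/def2-SVP. Three questions are open. How far has each new bond come at each transition state? What barrier does each path have? And what do the two transition states show side by side?

On each path the reacting atoms form a ring of five atoms at the transition state. Take the substituted carbon at unsubstituted carbon path, with C4-C1 and C9-C5 as its new bonds. How do the two compare? At the transition state of the substituted carbon at unsubstituted carbon path, C4-C1 and C9-C5 are about equally far along. Now the substituted carbon at substituted carbon path, with C4-C5 and C9-C1 as its new bonds. At the transition state of the substituted carbon at substituted carbon path, C4-C5 and C9-C1 are about equally far along. And where along the reaction do these saddle points stand? The transition state is early in both paths.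

The energies come next, and here the level is ωB97M-V/def2-TZVP//B3LYP-D3(BJ)/def2-SVP in the gas phase, energies are told in electronic energy and a barrier is measured from the separated molecules, save where something else is named. Each path has its barrier, and the barrier in electronic energy above the separated molecules at ωB97M-V/def2-TZVP//B3LYP-D3(BJ)/def2-SVP in the gas phase on the substituted carbon at unsubstituted carbon path, -1.4 kcal/mol, and that on the substituted carbon at substituted carbon path, -1.1 kcal/mol, are about the same. Set side by side, the barrier in electronic energy above the separated molecules at ωB97M-V/def2-TZVP//B3LYP-D3(BJ)/def2-SVP in the gas phase of the substituted carbon at substituted carbon path and that of the substituted carbon at unsubstituted carbon path lie 0.3 kcal/mol apart, which counts as about the same. As for the verdict, the substituted carbon at unsubstituted carbon path and the substituted carbon at substituted carbon path lie too close to name a winner.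

How do the two transition states look when compared? The two paths are about the same in the mean share of their change in bond order that the two forming bonds have made, the charge on C9, the charge on C4 and the synchronicity, all at the transition state. What of the alkyne carbons, C1 and C5? The optimised structure of one path has C5 with a charge of -0.25 e at the transition state of the substituted carbon at unsubstituted carbon path and C1 with a charge of -0.20 e. Its rival has C5 with a charge of -0.25 e at the transition state of the substituted carbon at substituted carbon path and C1 with a charge of -0.21 e.

And the two rings at the end of the paths? The reaction energy in electronic energy between the separate, relaxed molecules of the two sides at ωB97M-V/def2-TZVP//B3LYP-D3(BJ)/def2-SVP in the gas phase on the substituted carbon at unsubstituted carbon path, -90.6 kcal/mol, and that on the substituted carbon at substituted carbon path, -90.6 kcal/mol, are about the same. A second reading of the two barriers comes from the method behind the geometries: the barrier in electronic energy above the separated molecules at B3LYP-D3(BJ)/def2-SVP in the gas phase on the substituted carbon at unsubstituted carbon path, -3.3 kcal/mol, and that on the substituted carbon at substituted carbon path, -3.1 kcal/mol, are about the same.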